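The structures of `O=[C:2]=[CH:1]Br.C[CH:6]=[O:3]>>C[C@H:6]1[C@@H:1](Br)[C:2](=O)[O:3]1` place a bromine atom directly on C1 and a methyl group directly on C6.

As drawn, from left to right, this step is a [2+2] cycloaddition of a ketene with a carbonyl compound to a beta-lactone.

The ketene here is bromoketene. C1 carries one hydrogen and the bromine and is double-bonded to C2, and C2 is in turn double-bonded to an oxygen atom that carries no label, as it stays bonded in the same way on both sides of the equation. C2 has no hydrogen and no substituent of its own. The carbonyl compound is acetaldehyde. C6 carries one hydrogen and the methyl group and is double-bonded to O3, and O3 bears nothing else. Neither molecule contains a ring, and neither carries a formal charge.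

Two bonds form in this step. C1-C6 forms between the bromine-bearing carbon of the ketene and the carbonyl carbon of the aldehyde. C2-O3 forms between the central carbon of the ketene and the aldehyde oxygen. C1-C2 drops to a single bond, and C6-O3 drops to a single bond. Every atom joined to another on the left of the equation remains joined to it on the right. The two substituents stand on the two ends of one new bond, C1-C6, while C2 and O3, the ends of the other new bond, carry neither of them.

The new feature of the product is a four-membered ring of C1, C2, O3 and C6, in which C2 is the carbonyl carbon of a cyclic ester. C1 and C6, each now bonded to four different groups, are drawn with defined configurations.

Both barriers count from the separated molecules, at B3LYP-D3(BJ)/def2-SVP, with geometries and harmonic frequencies of that level, as ideal gases at 298.15 K and 1 atm each; in this class two molecules meet at the saddle point. From electronic to Gibbs free energy a barrier adds three changes: zero-point energy, thermal enthalpy, and entropy times minus the temperature. This reaction's barrier: 15.7 kcal/mol in electronic energy, 29.7 kcal/mol in free energy; the correction is +14.0 kcal/mol. The entropy term alone comes to +13.1 kcal/mol: at the saddle point two molecules move as one unit, and free motion has turned into vibration. 380 reactions counted for the class: a median correction of +14.2 kcal/mol, four in five between +13.6 kcal/mol and +15.1 kcal/mol; here it lies inside that range. A margin of 0.9 kcal/mol around the electronic barrier plus 14.2 kcal/mol took in at least four in five of these reactions: keep it for a further reaction. 15.7 kcal/mol plus 14.2 kcal/mol makes 29.9 kcal/mol; computed: 29.7 kcal/mol; the gap, 0.2 kcal/mol, lies inside the margin.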